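Faced with `CC(=O)[C:7]#[N+:5][N-:1]C.Fc1ccc([C:3]#[CH:2])cc1>>CC(=O)[c:7]1[n:5][n:1](C)[c:3](-c2ccc(F)cc2)[cH:2]1`, the forecaster reasoned that the acetyl group on C7 should withdraw electron density and make that carbon the electrophilic end of the dipole.

The step drawn here, read from left to right, is a 1,3-dipolar cycloaddition of a nitrile imine to an alkyne.

Partner A is `C[N-:1][N+:5]#[C:7]C(C)=O`, which bears N1, N5 and C7, and partner B is `[CH:2]#[C:3]c1ccc(F)cc1`, which bears C2 and C3.

The drawing shows what has to happen. In partner A, C7 carries the acetyl group and is joined to N5 by a triple bond, N5 bears a formal positive charge, and N1 bears a formal negative charge and a methyl group. In partner B, a triple bond joins C2, which carries one hydrogen, to C3, which carries the fluorophenyl ring. C7-C2 and N1-C3 are the two new bonds, and they close a ring of five atoms.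

The forecaster reasoned that the aryl group should polarise the triple bond and leave C2 as the nucleophilic and open end of partner B. It concluded that the strongest contact should therefore join C2 to C7, and that this contact should be the shorter of the two. The forecaster judged N1 to be the less reactive terminus and C3 to be the encumbered alkyne carbon, so N1-C3 should stay considerably longer. The forecaster argued that a reactive dipole, a good polar match and the large stabilisation released by the new ring should keep the barrier down. The conjugating acetyl group was thought to help as well. The forecaster concluded that the geometry should stay closer to the separated reactants than to the product, so the transition state should come early.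

Now to the calculation. What follows is electronic energy at M06-2X/def2-TZVP on geometries from B3LYP-D3(BJ)/def2-SVP in the gas phase, with each barrier counted from the separated molecules, wherever nothing else is named.

How high is the climb from the two molecules to the saddle point? The calculation arrives at a barrier of 6.8 kcal/mol at M06-2X/def2-TZVP//B3LYP-D3(BJ)/def2-SVP in the gas phase, in electronic energy, above the separated molecules. The blind forecast of 12.5 kcal/mol for the barrier in electronic energy above the separated molecules at M06-2X/def2-TZVP//B3LYP-D3(BJ)/def2-SVP in the gas phase was 5.7 kcal/mol too high.

The step as a whole carries a reaction energy of -111.0 kcal/mol at M06-2X/def2-TZVP//B3LYP-D3(BJ)/def2-SVP in the gas phase, in electronic energy, between the separate, relaxed molecules of the two sides.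

What does it cost to bend each partner into its saddle-point shape? The electronic distortion energy of partner B at B3LYP-D3(BJ)/def2-SVP in the gas phase, 2.0 kcal/mol, is smaller than that of partner A, 10.6 kcal/mol. Against this stands an electronic interaction energy of -12.6 kcal/mol between the two distorted partners at the transition state at B3LYP-D3(BJ)/def2-SVP in the gas phase.

How long are the two contacts at the saddle point? The optimised structure has C7-C2 measuring 2.20 Å at the transition state. The forecast of 2.18 Å for C7-C2 was 0.02 Å too short, which counts as a hit.

The second contact comes out with N1-C3 measuring 2.96 Å. The forecast of 2.50 Å for N1-C3 was 0.46 Å too short.

The motion across the saddle point is a single imaginary frequency of 311i cm-1, and of the stretching of the two forming bonds in the imaginary mode, C7-C2 makes up 93%.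

Charges and bond orders come next. The charges are IAO charges and the bond orders are of Wiberg's kind, in the IAO basis, at B3LYP-D3(BJ)/def2-SVP.

Which way does charge move between the partners? Partner A has taken up 0.06 e of charge at the transition state, and partner B has given up 0.06 e of charge at the transition state.

The remaining question concerns how far the bonds have travelled from one end of the path to the other.

The bonds inside the partners stand at a bond order of 1.54 for N5-N1 at the transition state, a bond order of 1.95 for C7-N5 and a bond order of 2.63 for C2-C3. The new bonds stand at a bond order of 0.22 for C7-C2 and a bond order of 0.07 for N1-C3.

In terms of progress, C7-C2 has covered 17% of the way to its product bond order, and N1-C3 has covered 5% of the way to its product bond order. The two forming bonds have made 11% of their change in bond order on average.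

The blind forecast that the transition state would be early holds: the transition state is early.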